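In `c1ccc(O/[CH:3]=[CH:6]/[CH:8]=[CH2:7])cc1.FC[CH:2]=[O:4]>>FC[C@@H:2]1[CH2:7][CH:8]=[CH:6][C@@H:3](Oc2ccccc2)[O:4]1`, a phenoxy group sits on C3, at one end of the chain C3, C6, C8, C7, and C7 at the other end carries hydrogens alone. In the aldehyde a fluoromethyl group sits on C2, the carbonyl carbon, and O4 is the carbonyl oxygen.

As drawn, from left to right, this step is a hetero-Diels-Alder reaction of a diene with a heterodienophile.

C7-C2 forms and C3-O4 forms. C2-O4 drops to a single bond, C7-C8 drops to a single bond, C6-C3 drops to a single bond, and C8-C6 rises to a double bond. The product is a ring of six atoms with one oxygen in it, and the phenoxy group and the fluoromethyl group stand on the two ring carbons next to that oxygen. The transition state in the calculation is exo, and its reacting atoms form a ring of six atoms.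

The drawing settles all this. How high is the saddle point between the two ends, and from where is that height counted? Unless something else is named, an energy here is an electronic energy at ωB97M-V/def2-TZVP on geometries from B3LYP-D3(BJ)/def2-SVP in the gas phase and a barrier is counted from the separated molecules. The climb to the saddle point comes out as a barrier of 16.3 kcal/mol in electronic energy above the separated molecules at ωB97M-V/def2-TZVP//B3LYP-D3(BJ)/def2-SVP in the gas phase.

Does the height change when the count begins at the complex that the two molecules form? That minimum is a starting point of its own, and from it the calculation finds a barrier of 18.9 kcal/mol in electronic energy above the complex of the two partners at ωB97M-V/def2-TZVP//B3LYP-D3(BJ)/def2-SVP in the gas phase.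

How far apart do the two zeros lie on the energies of the optimisation itself? Counted from the complex of the two partners the barrier in electronic energy at B3LYP-D3(BJ)/def2-SVP in the gas phase is 4.8 kcal/mol higher than counted from the separated molecules. The depth of the complex is no sharp number here: in a double-zeta basis close partners borrow each other's basis functions, and that lowers both the complex and the transition state by a few kcal/mol against the separated molecules.

What does each level make of one and the same set of geometries? The barrier in electronic energy above the separated molecules in the gas phase, always with the saddle point and the minima on both sides as optimised at B3LYP-D3(BJ)/def2-SVP, comes to 10.0 kcal/mol at B3LYP-D3(BJ)/def2-SVP, 17.6 kcal/mol at B3LYP/6-31G(d), 14.9 kcal/mol at M06-2X/6-311+G(d,p), 12.3 kcal/mol at PBE0-D3(BJ)/def2-TZVP and 16.3 kcal/mol at ωB97M-V/def2-TZVP.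

How far does each stand from the energy of the optimisation itself? In electronic energy in the gas phase, the change from B3LYP-D3(BJ)/def2-SVP to B3LYP/6-31G(d)//B3LYP-D3(BJ)/def2-SVP raises the barrier, counted from the separated molecules, by 7.6 kcal/mol. Next, in electronic energy in the gas phase, the change from B3LYP-D3(BJ)/def2-SVP to M06-2X/6-311+G(d,p)//B3LYP-D3(BJ)/def2-SVP raises the barrier, counted from the separated molecules, by 4.9 kcal/mol. Then, in electronic energy in the gas phase, the change from B3LYP-D3(BJ)/def2-SVP to PBE0-D3(BJ)/def2-TZVP//B3LYP-D3(BJ)/def2-SVP raises the barrier, counted from the separated molecules, by 2.3 kcal/mol.

Where does the step lead? The step has a reaction energy that comes to -30.2 kcal/mol in electronic energy between the minima at the two ends of the path at ωB97M-V/def2-TZVP//B3LYP-D3(BJ)/def2-SVP in the gas phase. The path also has a reaction energy that comes to -26.9 kcal/mol in electronic energy between the minima at the two ends of the path at B3LYP-D3(BJ)/def2-SVP in the gas phase.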